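`CC(C)(C)[N+:3]([B-:2](Cl)(Cl)[CH2:4][CH:7]=[CH2:5])=[CH2:1]>>CC(C)(C)[N:3]([B:2](Cl)Cl)[CH2:1][CH2:5][CH:7]=[CH2:4]`

`C[N+:3]([B-:2](Cl)(Cl)[CH2:4][CH:7]=[CH2:5])=[CH2:1]>>C[N:3]([B:2](Cl)Cl)[CH2:1][CH2:5][CH:7]=[CH2:4]`

Each of the two reactions drawn here, read from left to right, is a transfer of the allyl group from boron to the imine carbon within the adduct of an allylborane with an imine, over a ring of six, giving an aminoborane.

What stays the same in both reactions is the reacting framework. In the tert-butyl member and in the methyl member alike, B2 carries two chlorine atoms, the allyl group through C4, and N3, and it bears a formal negative charge. N3 bears a formal positive charge and is double-bonded to C1, a methylene carbon. The allyl group runs from C4 through C7 to C5, with its double bond between C7 and C5. In the same step C5-C1 forms and C4-B2 breaks, while C5-C7 drops to a single bond, C7-C4 rises to a double bond, and N3-C1 drops to a single bond. The one group that is changed stands on N3: a tert-butyl group in the tert-butyl member, a methyl group in the methyl member. N3 keeps all three of its neighbours through the reaction and is bonded directly to C1, where a bond forms, and to B2, where one breaks. Each product is an aminoborane with no formal charges: B2 holds its two chlorine atoms, and C1 heads a chain running through C5 and C7 to C4, with a double bond between C7 and C4 at its end.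

At 1.0 kcal/mol or less a gap counts as too close to call; the zero of both barriers is the reactant at its lowest located minimum; the numbers compared are electronic energies in the gas phase; both levels use one set of geometries, optimised at B3LYP-D3(BJ)/def2-SVP.

At B3LYP/def2-SVP one finds a barrier of 8.9 kcal/mol for the tert-butyl member and of 7.4 kcal/mol for the methyl member: the two lie 1.5 kcal/mol apart, and the methyl member has the lower barrier.

The tert-butyl member's barrier stands at 7.9 kcal/mol and the methyl member's at 6.4 kcal/mol at B3LYP-D3(BJ)/def2-SVP: the two lie 1.5 kcal/mol apart, and the methyl member has the lower barrier.

Set against B3LYP/def2-SVP, B3LYP-D3(BJ)/def2-SVP moves the tert-butyl member's barrier by -1.0 kcal/mol and the methyl member's by -1.0 kcal/mol: taken as the methyl member's barrier less the tert-butyl member's, the gap is -1.5 kcal/mol before the change and after, the same to the tenth.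

With 101 pairs of 97 reactions of this class counted, the same change of level moves a barrier by 1.5 kcal/mol in the median and a pair's gap by 0.3 kcal/mol, sizes without sign; eight of ten gaps move by 1.1 kcal/mol or less; of the 73 pairs whose gap is called at B3LYP/def2-SVP, the order at B3LYP-D3(BJ)/def2-SVP is the same in 64, the reverse in none and too close to call in 9; the count takes in this pair too.

Should a further pair of this class come up, the gap at B3LYP/def2-SVP carries over to B3LYP-D3(BJ)/def2-SVP as it is, within 1.1 kcal/mol in eight cases of ten; a barrier by itself moves by 1.5 kcal/mol in the median, at least twice as far as a gap (0.3 kcal/mol); what is counted is what the change of level does to a pair's gap, not the error of either level.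

The gap of this pair moves by 0.0 kcal/mol, which lies within the 1.1 kcal/mol that covers eight cases of ten; the methyl member has the lower barrier at B3LYP/def2-SVP and at B3LYP-D3(BJ)/def2-SVP alike: the order holds.

How often such an estimate holds was counted on some computed cases of the class; for further cases it may hold less often.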